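The forecaster had the structures, the bonds that change, the level, the medium and the question asked, and none of the calculation's numbers. The reaction as drawn: `C/[C:5](CC#N)=[S+:6]\[O-:2].N#C[C:4]#[C:7]C#N>>C[C@:5]1(CC#N)[S:6][O:2][C:7](C#N)=[C:4]1C#N`.

As drawn, from left to right, this step is a 1,3-dipolar cycloaddition of a sulfine (a thiocarbonyl oxide) to an alkyne.

Partner A is `C/[C:5](CC#N)=[S+:6]\[O-:2]`, which bears O2, C5 and S6, and partner B is `N#C[C:4]#[C:7]C#N`, which bears C4 and C7.

Reading the drawing: C5 carries a methyl group and a cyanomethyl group and is double-bonded to S6. S6 carries the formal positive charge, and O2 on it the formal negative one. C4 and C7 are the two alkyne carbons, each with a cyano group. In the product, C5-C4 and O2-C7 are two new bonds, and they close a five-membered ring of C5, S6, O2, C7 and C4. C5-S6 drops to a single bond, and C4 and C7 are joined by the ring double bond.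

The forecaster reasoned that the two cyano groups made the alkyne strongly electron-poor. It reasoned that the controlling interaction would be the filled orbital of the sulfine donating into the empty orbital of the alkyne. The largest donor coefficient of the sulfine should sit on C5. O2 should be the weaker terminus, since sulfur would hold back its negative charge. The symmetric alkyne should favour neither of its carbons, and the forecaster reasoned that the asymmetry would come from the dipole alone. The forecaster concluded that C5-C4 should be the shorter distance at the transition state and that O2-C7 should be clearly longer. It reasoned, mistakenly, that the small size of oxygen would make that difference plain in the distances, when in fact a smaller atom makes shorter bonds and would tend to mask it. The forecaster argued that the electrophilic alkyne and the donor strength of C5 would both hold the barrier down. Trading two pi bonds for two sigma bonds should make the step strongly exothermic. The forecaster inferred an early transition state from this, with both forming bonds still long.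

Now the calculation. The path runs in one stage. For the energies, energies are given in electronic energy at ωB97M-V/def2-TZVP//B3LYP-D3(BJ)/def2-SVP in the gas phase, unless something else is named, and a barrier is counted from the complex of the two partners.

Start with the frontier orbitals. Partner A has the HOMO of partner A at -7.1 eV at B3LYP-D3(BJ)/def2-SVP and the LUMO of partner A at -2.4 eV at B3LYP-D3(BJ)/def2-SVP. Partner B has the HOMO of partner B at -9.1 eV at B3LYP-D3(BJ)/def2-SVP and the LUMO of partner B at -3.3 eV at B3LYP-D3(BJ)/def2-SVP. The gap from the HOMO of partner B to the LUMO of partner A at B3LYP-D3(BJ)/def2-SVP, 6.7 eV, is larger than the gap from the HOMO of partner A to the LUMO of partner B at B3LYP-D3(BJ)/def2-SVP, 3.7 eV.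

What does it cost to bend the two molecules into shape? The electronic distortion energy of partner A at B3LYP-D3(BJ)/def2-SVP in the gas phase, 15.0 kcal/mol, and that of partner B, 14.3 kcal/mol, are about the same. The 15.0 kcal/mol of electronic energy to distort partner A, the 14.3 kcal/mol of electronic energy to distort partner B and the electronic interaction energy of -19.0 kcal/mol between them add up to the barrier of 10.3 kcal/mol in electronic energy above the separated molecules at B3LYP-D3(BJ)/def2-SVP in the gas phase.

How high is the step at the reference level? The calculation puts it at a barrier in electronic energy above the complex of the two partners at ωB97M-V/def2-TZVP//B3LYP-D3(BJ)/def2-SVP in the gas phase that comes to 24.1 kcal/mol. The blind forecast of 17.0 kcal/mol for the barrier in electronic energy above the complex of the two partners at ωB97M-V/def2-TZVP//B3LYP-D3(BJ)/def2-SVP in the gas phase came out 7.1 kcal/mol too low. Across the step as a whole, the energy balance is a -46.6 kcal/mol reaction energy in electronic energy between the minima at the two ends of the path at ωB97M-V/def2-TZVP//B3LYP-D3(BJ)/def2-SVP in the gas phase.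

On to the geometry of the saddle point, one new bond at a time. For the bond between C5 and C4, the optimised structures have a C5-C4 distance of 2.44 Å at the transition state and a C5-C4 distance of 1.53 Å at the product end of the path. The blind forecast of 2.20 Å for C5-C4 at the transition state came out 0.24 Å too short. The other new bond, between O2 and C7, comes with an O2-C7 distance of 1.87 Å and an O2-C7 distance of 1.34 Å at the product end of the path. The blind forecast of 2.45 Å for O2-C7 at the transition state came out 0.58 Å too long.

Distances alone leave the electrons out, so bond orders and charges come next. Here bond orders are Wiberg bond orders in the IAO basis and charges are IAO charges, at B3LYP-D3(BJ)/def2-SVP. The two new bonds stand at a bond order of 0.24 for C5-C4 at the transition state and a bond order of 0.44 for O2-C7. The three bonds of the old framework sit at a bond order of 1.36 for C5-S6, a bond order of 2.13 for C4-C7 and a bond order of 1.10 for S6-O2.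

What about charge passing between the molecules? Partner A has given up 0.18 e of charge at the transition state, and partner B has taken up 0.18 e of charge at the transition state.

Last question: how far along the path is the saddle point? C5-C4 has covered 25% of the way to its product bond order at the transition state, and O2-C7 has covered 39% of the way to its product bond order. The two forming bonds have made 32% of their change in bond order on average, with a synchronicity of 0.78 at the transition state. The blind forecast that the transition state would be early holds: the saddle point is early.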